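The forecaster could see the two drawn molecules, the product and the bonds that change; it could see no energy, no length and no bond order. The reaction on the page is `Cl[C:3](=[CH2:9])[CH:1]=[O:7].C1C[CH:6]=[CH:5]O1>>Cl[C:3]1=[CH:1][O:7][C@H:6]2CCO[C@H:5]2[CH2:9]1`, and partner A is `[CH2:9]=[C:3](Cl)[CH:1]=[O:7]`, which bears C1, C3, O7 and C9, and partner B is `[CH:6]1=[CH:5]OCC1`, which bears C5 and C6. Reading the drawing is simple enough. C9-C5 forms and O7-C6 forms. C9-C3 drops to a single bond, C1-O7 drops to a single bond, C5-C6 drops to a single bond, and C3-C1 rises to a double bond. The product carries a new six-membered ring joined to the five-membered ring that partner B brought along, with the chlorine still on C3.

From these structures the forecaster reasoned that electrons would flow from partner B toward partner A. It thought that the ends being joined were not the ends whose polarity would pair up. The forecaster argued that such a mismatch should take away the charge-transfer help that could let one bond run off from the other. It therefore expected both new bonds to be partly made at the top of the hill, and it expected the carbon-carbon contact to be the longer of the two because such forming distances should be longer by nature at equal progress. The forecaster reasoned that the weaker pairing should put the barrier above that of a well-paired case of this kind. With both bonds partly made and the ring only partly shaped, it expected a transition state in the middle of the path.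

Now to the optimised saddle point, where the reacting atoms form a ring of six atoms in the endo arrangement. For the carbon-carbon contact the calculation finds a C9-C5 distance of 2.01 Å at the transition state; the forecast of 2.22 Å for C9-C5 is 0.21 Å longer than the calculated value. The carbon-oxygen contact comes out with an O7-C6 distance of 2.21 Å. On that distance, the forecast of 2.05 Å for O7-C6 is 0.16 Å shorter than the calculated value. For scale, the finished product has a C9-C5 distance of 1.53 Å at the product end of the path and an O7-C6 distance of 1.43 Å.

Lengths alone do not tell how much bonding is there, and for that a convention is needed: the charges are IAO charges and the bond orders are of Wiberg's kind, in the IAO basis, at B3LYP-D3(BJ)/def2-SVP. By this measure C9-C5 has made 47% of its change in bond order at the transition state, and O7-C6 has made 29% of its change in bond order. Over the pair, the two forming bonds have made 38% of their change in bond order on average. Where on the path does that place the saddle point? The blind forecast that the transition state would be central does not hold: the transition state is early. The electron count across the two molecules is also at hand: partner B has given up 0.22 e of charge at the transition state.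

What remains is the height of the hill. A word on bookkeeping: what follows is electronic energy with zero-point energy at ωB97M-V/def2-TZVP on geometries from B3LYP-D3(BJ)/def2-SVP in the gas phase wherever nothing else is named, with each barrier counted from the separated molecules. The geometry method itself yields a barrier of 18.9 kcal/mol in electronic energy with zero-point energy above the separated molecules at B3LYP-D3(BJ)/def2-SVP in the gas phase. A second functional on the same structures returns a barrier of 24.1 kcal/mol in electronic energy with zero-point energy above the separated molecules at M06-2X/6-311+G(d,p)//B3LYP-D3(BJ)/def2-SVP in the gas phase. The reference treatment arrives at a barrier of 26.6 kcal/mol in electronic energy with zero-point energy above the separated molecules at ωB97M-V/def2-TZVP//B3LYP-D3(BJ)/def2-SVP in the gas phase. Concerning this height, the blind forecast of 22.0 kcal/mol for the barrier in electronic energy with zero-point energy above the separated molecules at ωB97M-V/def2-TZVP//B3LYP-D3(BJ)/def2-SVP in the gas phase lies 4.6 kcal/mol under the calculated value.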